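Two bonds have to be made in `CC(=O)[C:7]#[N+:5][O-:3].c1csc([CH:1]=[O:8])c1>>CC(=O)[C:7]1=[N:5][O:3][C@@H:1](c2cccs2)[O:8]1`: C7-O8 forms and O3-C1 forms. None of the drawn bonds breaks altogether. O8-C1 drops to a single bond, and C7-N5 is drawn as a triple bond on the left and as a double bond on the right.

Which atoms does each molecule bring? Three atoms in a row, C7, N5 and O3, come from the one molecule, and two atoms, C1 and O8, come from the other. The five atoms close a ring. C7 carries the acetyl group on both sides of the arrow, and C1 carries the thiophene ring and a hydrogen. N5 has a formal positive charge and O3 a formal negative charge on the left, and both are neutral on the right. As drawn, from left to right, this step is a 1,3-dipolar cycloaddition of a nitrile oxide to a carbonyl group.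

How high is the saddle point between these two ends, and what does that height depend on? A number needs its convention, and here it is this: unless something else is named, an energy here is an electronic energy at ωB97M-V/def2-TZVP on geometries from B3LYP-D3(BJ)/def2-SVP in the gas phase and a barrier is counted from the separated molecules. On that convention, the step has a barrier that comes to 12.5 kcal/mol in electronic energy above the separated molecules at ωB97M-V/def2-TZVP//B3LYP-D3(BJ)/def2-SVP in the gas phase.

Is the separated pair the only place to start from? The two molecules also form a complex at the reactant end of the path, and that minimum is a starting point of its own. The same saddle point has a barrier that comes to 19.5 kcal/mol in electronic energy above the complex of the two partners at ωB97M-V/def2-TZVP//B3LYP-D3(BJ)/def2-SVP in the gas phase. How far apart do the two zeros lie at the level of the geometries? Counted from the complex of the two partners the barrier in electronic energy at B3LYP-D3(BJ)/def2-SVP in the gas phase is 9.1 kcal/mol higher than counted from the separated molecules. One caution: in a basis of this size each partner borrows the other's basis functions once the two are close, which lowers the complex and the transition state by a few kcal/mol against the separated molecules (basis-set superposition).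

What happens when the structures stay as they are and the level of theory is exchanged? The five readings stand side by side in the calculation: level after level on the same structures (the saddle point and the minima on both sides, from B3LYP-D3(BJ)/def2-SVP), the barrier in electronic energy above the separated molecules in the gas phase reads 8.7 kcal/mol at B3LYP-D3(BJ)/def2-SVP, 14.0 kcal/mol at B3LYP/6-31G(d), 12.9 kcal/mol at ωB97X-D/def2-SVP, 16.2 kcal/mol at ωB97X-D/def2-TZVP and 12.5 kcal/mol at ωB97M-V/def2-TZVP.

How large is each shift against the level that produced the geometries? With B3LYP-D3(BJ)/def2-SVP as the reference, B3LYP/6-31G(d)//B3LYP-D3(BJ)/def2-SVP gives a barrier, counted from the separated molecules, that is 5.3 kcal/mol higher, in electronic energy in the gas phase. For the functional with the same double-zeta basis, with B3LYP-D3(BJ)/def2-SVP as the reference, ωB97X-D/def2-SVP//B3LYP-D3(BJ)/def2-SVP gives a barrier, counted from the separated molecules, that is 4.2 kcal/mol higher, in electronic energy in the gas phase. The triple-zeta basis brings the next entry: with B3LYP-D3(BJ)/def2-SVP as the reference, ωB97X-D/def2-TZVP//B3LYP-D3(BJ)/def2-SVP gives a barrier, counted from the separated molecules, that is 7.5 kcal/mol higher, in electronic energy in the gas phase.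

What does a continuum do to the same saddle point? Two solvents appear in the calculation, each with two models. At B3LYP-D3(BJ)/def2-SVP, in electronic energy, a conductor-like polarizable continuum model of acetonitrile in place of the gas phase raises the barrier, counted from the separated molecules, by 2.9 kcal/mol, and at B3LYP-D3(BJ)/def2-SVP, in electronic energy, the SMD (solvation model based on density) continuum model of acetonitrile in place of the gas phase raises the barrier, counted from the separated molecules, by 2.8 kcal/mol. At B3LYP-D3(BJ)/def2-SVP, in electronic energy, a conductor-like polarizable continuum model of toluene in place of the gas phase raises the barrier, counted from the separated molecules, by 1.5 kcal/mol, and at B3LYP-D3(BJ)/def2-SVP, in electronic energy, the SMD (solvation model based on density) continuum model of toluene in place of the gas phase raises the barrier, counted from the separated molecules, by 2.3 kcal/mol.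

Where does the step lead, once the ring is closed? The step has a reaction energy of -26.3 kcal/mol in electronic energy between the minima at the two ends of the path at ωB97M-V/def2-TZVP//B3LYP-D3(BJ)/def2-SVP in the gas phase. The calculation also finds a reaction energy of -15.3 kcal/mol in electronic energy between the minima at the two ends of the path at B3LYP-D3(BJ)/def2-SVP in the gas phase.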